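The 1,3-dioxolan-2-yl member: `[CH:6]#[N+:1][NH-:2].C1CC[C:5](C2OCCO2)=[CH:8]C1>>C1CC[C@:5]2(C3OCCO3)[NH:2][N:1]=[CH:6][C@@H:8]2C1`

The acetoxymethyl member: `[CH:6]#[N+:1][NH-:2].CC(=O)OC[C:5]1=[CH:8]CCCC1>>CC(=O)OC[C@:5]12CCCC[C@H:8]1[CH:6]=[N:1][NH:2]2`

Each of the two reactions drawn here, read from left to right, is a 1,3-dipolar cycloaddition of a nitrile imine to an alkene.

Same in both: the nitrile imine, a three-atom chain with a hydrogen on C6 and one on N2, drawn with a positive charge on N1 and a negative charge on N2. Same too: the alkene partner is a cyclohexene, its double bond C8-C5 inside the six-membered ring, with a hydrogen on C8 and a substituent on C5. Two bonds form in each reaction: C6-C8 and N2-C5. C8-C5 drops to a single bond, and C6-N1, drawn triple, is drawn double in the products. No bond breaks as drawn.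

The one change is the group on C5. In the 1,3-dioxolan-2-yl member it is a five-membered ring with two oxygens, joined to C5 through the ring carbon between those oxygens. In the acetoxymethyl member it is a methylene on C5 that carries the acetate oxygen. Either way the group stands directly on a reacting atom, one that gains a bond. Each product is a neutral bicycle: a new five-membered ring of C5, N2, N1, C6 and C8, fused to the six-membered ring along C8-C5. C5 bears the varied group, and N2 keeps its hydrogen.

The zero of both barriers is the separated molecules; the geometries come from the gas phase for both media; the numbers compared are electronic energies at B3LYP-D3(BJ)/def2-SVP; a gap is called only where it is larger than 1.0 kcal/mol.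

The 1,3-dioxolan-2-yl member comes to a barrier of 5.2 kcal/mol in the gas phase, the acetoxymethyl member to one of 4.0 kcal/mol; the gap is 1.2 kcal/mol, and the lower barrier is the acetoxymethyl member's.

In a conductor-like polarizable continuum model of toluene one finds a barrier of 7.4 kcal/mol for the 1,3-dioxolan-2-yl member and of 6.5 kcal/mol for the acetoxymethyl member: 0.9 kcal/mol apart, and so too close to call.

From the gas phase to the conductor-like model of toluene the 1,3-dioxolan-2-yl member's barrier moves by +2.2 kcal/mol and the acetoxymethyl member's by +2.5 kcal/mol; the gap, the acetoxymethyl member's barrier less the 1,3-dioxolan-2-yl member's, goes from -1.2 kcal/mol to -0.9 kcal/mol: a move of 0.3 kcal/mol.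

Among 51 counted pairs that 66 reactions of the class form, a single barrier moves by a median of 1.3 kcal/mol, the gap of a pair by a median of 0.3 kcal/mol, signs left aside; eight of ten gaps stay within 0.6 kcal/mol; 34 of the pairs have a gap that is called in the gas phase: in the conductor-like model of toluene the order is kept in 33 of these, turned round in none and too close to call in 1; this pair is among those counted.

As for a further pair of this class, the gap in the conductor-like model of toluene is usually found within 0.6 kcal/mol of the gap in the gas phase; a barrier by itself moves by 1.3 kcal/mol in the median, at least twice as far as a gap (0.3 kcal/mol); how true the continuum model is lies outside these numbers.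

For this pair the gap's move is 0.3 kcal/mol: within the 0.6 kcal/mol that covers eight cases of ten; the acetoxymethyl member has the lower barrier in the gas phase; in the conductor-like model of toluene the two are too close to call.

How often such an estimate holds was counted on some computed cases of the class; for further cases it may hold less often.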